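`C[CH2:5][OH:3].C[C@@H](c1ccoc1)[CH:4]=[O:2]>>C[CH:5]=[O:3].C[C@@H](c1ccoc1)[CH2:4][OH:2]`

`C[CH2:5][OH:3].COC(=O)C[C@H](C)[CH:4]=[O:2]>>C[CH:5]=[O:3].COC(=O)C[C@H](C)[CH2:4][OH:2]`

The two reactions drawn here belong to one class: read from left to right, each is an uncatalysed transfer of two hydrogens from an alcohol to a carbonyl group.

The single change between the two structures is one group: the 3-furyl member carries a 3-furyl ring, and the (methoxycarbonyl)methyl member carries a (methoxycarbonyl)methyl group. The ring has five atoms, four carbons and one oxygen, and is attached through a ring carbon. The (methoxycarbonyl)methyl group is a methylene carbon bonded to a methyl ester. In both members the alcohol is ethanol, in which C5 bears H5 and O3, and O3 bears H3. The second molecule in each is an aldehyde, with a double bond between C4 and O2. In both reactions H5-C5 and O3-H3 break, and H5-C4 and H3-O2 form. C5-O3 rises to a double bond, and C4-O2 drops to a single bond. The changed group stands on no reacting atom. It is bonded to the carbon next to C4, which also bears a methyl group and a hydrogen, and none of the bonds of that carbon changes as drawn. Ethanol becomes acetaldehyde in both members, and each aldehyde becomes a primary alcohol, with the former H5 on C4 and the former H3 on O2.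

All barriers here come from one level, B3LYP-D3(BJ)/def2-SVP, in the gas phase; the geometries come from B3LYP-D3(BJ)/def2-SVP for both kinds of energy, the harmonic frequencies from the same level; a barrier means, for both members, the height above the separated molecules; which barrier is the lower is said only for gaps over 1.0 kcal/mol; a zero-point-corrected energy holds the electronic energy and the zero-point energy of the harmonic vibrations.

In electronic energy the calculation gives 19.1 kcal/mol for the 3-furyl member and 19.9 kcal/mol for the (methoxycarbonyl)methyl member; with 0.8 kcal/mol between the two, the barriers are too close to call.

The 3-furyl member comes to a barrier of 16.4 kcal/mol in the zero-point-corrected energy, the (methoxycarbonyl)methyl member to one of 17.6 kcal/mol; the gap is 1.2 kcal/mol, and the lower barrier is the 3-furyl member's.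

Going from electronic energy to the zero-point-corrected energy, the barrier of the 3-furyl member moves by -2.7 kcal/mol, that of the (methoxycarbonyl)methyl member by -2.3 kcal/mol; the (methoxycarbonyl)methyl member's barrier less the 3-furyl member's makes a gap of +0.8 kcal/mol before the change and of +1.2 kcal/mol after, a move of 0.4 kcal/mol.

For the 250 pairs counted in this class, which 226 reactions make up, the sizes of the moves have these medians: 2.5 kcal/mol for a barrier, 0.2 kcal/mol for a gap; for eight of ten gaps the move is 0.3 kcal/mol or less; where the gap is called in electronic energy, in 136 pairs, the order holds in the zero-point-corrected energy in 118, turns in none and is too close to call in 18; this pair is one of those counted.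

For a further pair of this class, the gap in electronic energy stands for the gap in the zero-point-corrected energy, give or take 0.3 kcal/mol in eight cases of ten; against a gap's 0.2 kcal/mol, a barrier's own median move is 2.5 kcal/mol: twice as much or more; these numbers are on the change of the kind of energy alone, not on how true the harmonic treatment is.

This pair's gap moves by 0.4 kcal/mol, beyond the allowance of 0.3 kcal/mol; too close to call in electronic energy, the pair's order is called in the zero-point-corrected energy: the 3-furyl member has the lower barrier.

How often such an estimate holds was counted on some computed cases of the class; for further cases it may hold less often.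

Outside that comparison, on the same geometries, the more reliable ωB97M-V/def2-TZVP gives electronic barriers of 27.1 kcal/mol for the 3-furyl member and 29.0 kcal/mol for the (methoxycarbonyl)methyl member. By those values the 3-furyl member has the lower barrier.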